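Start with the reactant, `CO[C:5](=[CH2:2])[O:9][CH2:6][C:8](c1ccccc1)=[CH2:3]`. The carbon C5 carries a methoxy group and two other links: a double bond to the methylene end C2 and a single bond to the oxygen O9. From O9 a methylene carbon, C6, leads on to C8. C8 bears a phenyl ring and a double bond to a second methylene end, C3. The methoxy group and the phenyl ring stand on the two inner carbons of the chain, while C2, C3 and C6 carry hydrogens alone.

Which bonds have to change? The chain C2, C5, O9, C6, C8, C3 can close on itself, with C2 and C3 as its two ends. The reaction as drawn is `CO[C:5](=[CH2:2])[O:9][CH2:6][C:8](c1ccccc1)=[CH2:3]>>CO[C:5]([CH2:2][CH2:3][C:8](c1ccccc1)=[CH2:6])=[O:9]`. C2-C3 forms and O9-C6 breaks. C5-O9 rises to a double bond and C6-C8 rises to a double bond, while C2-C5 drops to a single bond and C8-C3 drops to a single bond. The product, `C=C(CCC(=O)OC)c1ccccc1`, holds a methyl ester group at one end of a two-carbon link and, at the other, a carbon that bears the phenyl ring and a methylene end.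

Is there a fork in the bonds? Both paths make and break the same ones and reach the same product. The two paths go by the names chair and boat. On each, the reacting atoms form a ring of six atoms at the saddle point. On the chair path these atoms lie roughly as in the chair form of cyclohexane, on the boat path roughly as in its boat form.

What would the structures alone lead one to expect? The forecaster reasoned that a chair would keep the two allylic halves staggered. It argued that a boat would force eclipsing and through-space repulsion between the central atoms C5 and C8. The forecaster judged that the methylene termini C2, C3 and C6 would offer no substituent to make the boat competitive. It reasoned that a boat would also bring the methoxy group on C5 and the phenyl ring on C8 closer together. The forecaster expected that the chair transition state would lie clearly below the boat, by a gap somewhat enlarged by these two central groups.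

The level is ωB97M-V/def2-TZVP//B3LYP-D3(BJ)/def2-SVP in the gas phase, the energies are given in electronic energy and a barrier is counted from the reactant at its lowest located minimum, unless something else is named. On the order of the two paths: the blind forecast that the chair path would have the lower barrier holds: the barrier in electronic energy above the reactant at its lowest located minimum at ωB97M-V/def2-TZVP//B3LYP-D3(BJ)/def2-SVP in the gas phase on the chair path, 23.0 kcal/mol, is lower than that on the boat path, 26.0 kcal/mol. The blind forecast of 6.0 kcal/mol for the gap by which the chair path would lie below the other, both barriers taken in electronic energy above the reactant at its lowest located minimum at ωB97M-V/def2-TZVP//B3LYP-D3(BJ)/def2-SVP in the gas phase, came out 3.0 kcal/mol too large.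

What is the verdict of the calculation on the pair? The chair path is favoured over the boat path, of the paths computed, and the barrier in electronic energy above the reactant at its lowest located minimum at ωB97M-V/def2-TZVP//B3LYP-D3(BJ)/def2-SVP in the gas phase of the boat path lies 3.0 kcal/mol above that of the chair path. The barrier in electronic energy above the reactant at its lowest located minimum at B3LYP-D3(BJ)/def2-SVP in the gas phase on the chair path, 18.8 kcal/mol, is lower than that on the boat path, 20.8 kcal/mol. The product side comes next: the reaction energy in electronic energy between the reactant and the product, each at its lowest located minimum at ωB97M-V/def2-TZVP//B3LYP-D3(BJ)/def2-SVP in the gas phase on the chair path, -37.5 kcal/mol, and that on the boat path, -37.5 kcal/mol, are about the same.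

How far along are the two saddle points? Charges are IAO charges and bond orders are Wiberg bond orders in the IAO basis, at B3LYP-D3(BJ)/def2-SVP. The transition state is early in both paths.

What do the two bonds drawn as forming and breaking show there? The optimised structures have C2-C3 at 2.41 Å and O9-C6 at 1.83 Å at the chair transition state, beside C2-C3 at 2.49 Å and O9-C6 at 1.84 Å at the boat transition state. O9-C6 is further along than C2-C3 at the boat transition state. The two paths are about the same in the O9-C6 distance, the charge on O9, the charge on C6 and the charge on C3, all at the transition state.

The methylene end C2 is the next place to look. The charge on C2 at the chair transition state, -0.36 e, is more positive than that at the boat transition state, -0.39 e.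

Does the C2-C3 distance at the transition state go along with the barrier in this pair?

In this pair the lower barrier in electronic energy above the reactant at its lowest located minimum at ωB97M-V/def2-TZVP//B3LYP-D3(BJ)/def2-SVP in the gas phase goes with the shorter C2-C3 distance at the transition state.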